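`CCN[C:7]1(C)[NH:1][NH:9]1`

Begin with what the two reactions share. Each reactant is a three-membered ring made of carbon C7 and the two nitrogens N1 and N9, each nitrogen bearing one hydrogen, and C7 carries a methyl group in both. In both, C7-N1 breaks and the ring opens to a chain in which C7 is drawn with a negative formal charge and N9 with a positive one. For the ethylamino member the step reads `CCN[C:7]1(C)[NH:1][NH:9]1>>[H]/[N:1]=[NH+:9]\[C-:7](C)NCC`, for the hydroxymethyl member `C[C:7]1(CO)[NH:9][NH:1]1>>[H]/[N:1]=[NH+:9]\[C-:7](C)CO`.

What is changed? Only the second group on C7. In `CCNC1(C)NN1` an ethylamino group is attached through its nitrogen; in `CC1(CO)NN1` a hydroxymethyl group is attached through its carbon. The varied group sits directly on an atom that gives up a bond.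

That leaves several things open. How high is each barrier? How far has the ring opened at each saddle point? What charge sits on the two atoms that part? Where does each step end?

An energy needs its convention before it is quoted: barriers are counted from the minimum at the reactant end of the path; unless something else is named they are given in electronic energy, in the gas phase, at ωB97M-V/def2-TZVP//B3LYP-D3(BJ)/def2-SVP. With that fixed, the computed result is that going from the hydroxymethyl member to the ethylamino member lowers the barrier in electronic energy above the minimum at the reactant end of the path at ωB97M-V/def2-TZVP//B3LYP-D3(BJ)/def2-SVP in the gas phase by 2.4 kcal/mol, from 41.4 kcal/mol to 39.0 kcal/mol.

A number for the barrier alone says nothing about the saddle points, and talk of bonds and charges needs its definitions: the charges are IAO charges and the bond orders are of Wiberg's kind, in the IAO basis, at B3LYP-D3(BJ)/def2-SVP. On the position along the path, the transition state is late in both members.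

The group stands on C7. The bond to ask about is C7-N1. In the optimised structures, the share of its change in bond order that C7-N1 has made at the transition state of the ethylamino member, 98%, is larger than that at the transition state of the hydroxymethyl member, 83%.

Next, the charges on the two atoms of that bond. For the carbon, the charge on C7 at the transition state of the hydroxymethyl member, 0.20 e, is more negative than that at the transition state of the ethylamino member, 0.28 e. For the departing nitrogen, the charge on N1 at the transition state of the hydroxymethyl member, -0.49 e, is more positive than that at the transition state of the ethylamino member, -0.60 e.

A sceptic also wants to know whether the two steps end at different heights. Between the two ends of the path, the reaction energy in electronic energy between the minima at the two ends of the path at ωB97M-V/def2-TZVP//B3LYP-D3(BJ)/def2-SVP in the gas phase for the hydroxymethyl member, 9.8 kcal/mol, and that for the ethylamino member, 10.1 kcal/mol, are about the same.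

One check remains, on the energies taken from the geometry's own method. There the calculation gives a barrier for the hydroxymethyl member of 36.2 kcal/mol in electronic energy above the minimum at the reactant end of the path at B3LYP-D3(BJ)/def2-SVP in the gas phase. The other reactant comes to a barrier for the ethylamino member of 34.2 kcal/mol in electronic energy above the minimum at the reactant end of the path at B3LYP-D3(BJ)/def2-SVP in the gas phase.

Which of the quantities at the transition state goes with the barrier in these two reactions?

In this pair the lower barrier in electronic energy above the minimum at the reactant end of the path at ωB97M-V/def2-TZVP//B3LYP-D3(BJ)/def2-SVP in the gas phase goes with the larger share of its change in bond order that C7-N1 has made at the transition state.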